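`FC(F)(F)[C:1]#[CH:5].C[B:3](C)[Cl:4]`

The trifluoromethyl group sits on C1 of the alkyne `FC(F)(F)[C:1]#[CH:5]`, and the other end of the triple bond, C5, is terminal and carries the one hydrogen of the molecule. In the borane `C[B:3](C)[Cl:4]`, B3 bears two methyl groups and Cl4. The reaction as drawn is `FC(F)(F)[C:1]#[CH:5].C[B:3](C)[Cl:4]>>C[B:3](C)/[CH:5]=[C:1](/C(F)(F)F)[Cl:4]`. The step drawn here, read from left to right, is a haloboration of an alkyne, boron and the halogen adding to one side over four centres.

Two bonds form and one breaks. C5-B3 forms between the terminal carbon and boron, C1-Cl4 forms between the carbon bearing the trifluoromethyl group and chlorine, and B3-Cl4 breaks, which takes the chlorine from boron to carbon. The triple bond C5-C1 of the alkyne stands as a double bond in the product `C[B:3](C)/[CH:5]=[C:1](/C(F)(F)F)[Cl:4]`, where C5 bears the dimethylboryl group and its hydrogen, and C1 bears chlorine and the trifluoromethyl group. Across that double bond the drawing sets B3 cis to Cl4 and trans to the trifluoromethyl group.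

Geometries from B3LYP-D3(BJ)/def2-SVP; on them electronic energies in the gas phase, barriers from the separated molecules. This step's barrier is 23.8 kcal/mol at M06-2X/def2-TZVP and 22.3 kcal/mol at ωB97M-V/def2-TZVP: it moves by -1.5 kcal/mol. For that change the class's median is -2.5 kcal/mol over 87 steps computed alike; eight of ten lie between -3.2 kcal/mol and -1.9 kcal/mol; this step lies over the upper end of that span. On a next step computed alike the M06-2X/def2-TZVP barrier and the class's median together estimate the barrier that ωB97M-V/def2-TZVP would give, allowance 0.7 kcal/mol: for eight of ten or more of the counted steps the allowance was enough. The bare distance between this step's two barriers is 1.5 kcal/mol; the sum with the median is 21.3 kcal/mol, 1.0 kcal/mol the distance left: outside the allowance. This step is itself among the 87 steps counted.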